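`CCO[C@H:6]([CH:5]=[CH2:4])[O:9][C:7](C)=[CH2:8]`

A: Both members share one skeleton. C6 carries the vinyl unit C5-C4 and is joined through O9 to C7, which bears a methyl group and the methylene end C8. The ethoxy member `[CH2:4]=[CH:5][C@@H:6](OCC)[O:9][C:7](=[CH2:8])C` has an ethoxy group on C6, and the carbamoyl member `C=C[C@@H](OC(=C)C)C(N)=O` has a carbamoyl group on that same atom.

B: So the change sits on an atom that loses a bond?

A: Yes. O9-C6 breaks and C8-C4 forms, and the reacting atoms make a ring of six atoms. C7-O9 and C6-C5 rise to double bonds, while C8-C7 and C5-C4 drop to single bonds.

B: What would one expect from the structures alone?

A: The forecaster reasoned that positive charge would gather on C6 during the loosening of O9-C6. It expected the ethoxy group to stabilize that charge through its lone pairs, and it expected the carbamoyl group to destabilize it through its carbonyl. It concluded that the ethoxy member would have the lower barrier, by a gap of the size that a donor replacing an acceptor should bring. Energies are given in electronic energy at ωB97M-V/def2-TZVP//B3LYP-D3(BJ)/def2-SVP in the gas phase, unless something else is named, and a barrier is counted from the reactant at its lowest located minimum. On the order of the two barriers, the blind forecast that the ethoxy member would have the lower barrier holds: the barrier in electronic energy above the reactant at its lowest located minimum at ωB97M-V/def2-TZVP//B3LYP-D3(BJ)/def2-SVP in the gas phase for the carbamoyl member, 32.6 kcal/mol, is higher than that for the ethoxy member, 30.6 kcal/mol. The blind forecast of 5.0 kcal/mol for the gap by which the ethoxy member would lie below the other, both barriers taken in electronic energy above the reactant at its lowest located minimum at ωB97M-V/def2-TZVP//B3LYP-D3(BJ)/def2-SVP in the gas phase, came out 3.0 kcal/mol too large.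

B: What separates the two members, in plain terms?

A: In the calculation, the barrier in electronic energy above the reactant at its lowest located minimum at ωB97M-V/def2-TZVP//B3LYP-D3(BJ)/def2-SVP in the gas phase of the ethoxy member lies 2.0 kcal/mol below that of the carbamoyl member.

B: Now the transition states. How long is O9-C6, the bond on the changed carbon?

A: In the optimised structures, O9-C6 at the transition state of the carbamoyl member, 1.92 Å, is shorter than that bond at the transition state of the ethoxy member, 1.99 Å.

B: And C8-C4, the new bond?

A: For the terms from here on, by bond order is meant the Wiberg bond order in the IAO basis, by charge the IAO charge, at B3LYP-D3(BJ)/def2-SVP. The two members are about the same in the C8-C4 distance and the charge on C4, all at the transition state.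

B: How do the two bonds stand within each member?

A: At the transition state of the ethoxy member, O9-C6 is further along than C8-C4, and O9-C6 is further along than C8-C4 at the transition state of the carbamoyl member.

B: Where does each transition state lie on the path?

A: The transition state of the ethoxy member is central, and the transition state of the carbamoyl member is early.

B: Where does the step end?

A: For the two products, the reaction energy in electronic energy between the separate, relaxed molecules of the two sides at ωB97M-V/def2-TZVP//B3LYP-D3(BJ)/def2-SVP in the gas phase for the carbamoyl member, -22.3 kcal/mol, is lower than that for the ethoxy member, -17.0 kcal/mol.

B: And at the level used for the geometries, what do the barriers look like?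

A: Computed that way, the barrier in electronic energy above the reactant at its lowest located minimum at B3LYP-D3(BJ)/def2-SVP in the gas phase for the carbamoyl member, 25.4 kcal/mol, is higher than that for the ethoxy member, 22.9 kcal/mol.

B: Now the charges, beginning on C6, the carbon with the group. What sits there?

A: At that atom, the charge on C6 at the transition state of the ethoxy member, 0.20 e, is more positive than that at the transition state of the carbamoyl member, -0.04 e.

B: And at the two ends of the enol part, O9 and C8?

A: On oxygen, the charge on O9 at the transition state of the carbamoyl member, -0.44 e, is more positive than that at the transition state of the ethoxy member, -0.49 e. On carbon, the charge on C8 at the transition state of the ethoxy member, -0.35 e, is more negative than that at the transition state of the carbamoyl member, -0.32 e.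

B: Does the charge on O9 at the transition state go along with the barrier here?

A: In this pair the lower barrier in electronic energy above the reactant at its lowest located minimum at ωB97M-V/def2-TZVP//B3LYP-D3(BJ)/def2-SVP in the gas phase goes with the more negative charge on O9 at the transition state.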